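A forecaster given this step could see the structures of the two molecules, the bonds that change, the level and the medium, and could see no number of the calculation. The step as drawn is `C=CC[N:1]=[N+:2]=[N-:5].COC(=O)O[CH:9]=[C:7](C)C>>C=CC[N:1]1[N:2]=[N:5][C:7](C)(C)[C@H:9]1OC(=O)OC`. The step drawn here, read from left to right, is a 1,3-dipolar cycloaddition of an azide to an alkene. Partner A is `C=CC[N:1]=[N+:2]=[N-:5]`, which bears N1, N2 and N5, and partner B is `COC(=O)O[CH:9]=[C:7](C)C`, which bears C7 and C9. In partner A the allyl group stands on N1, and N5 is the terminal atom of the azide. In partner B an oxygen of the carbonate group stands on C9, and C7 carries two methyl groups. N1-C9 and N5-C7 form, so a five-membered ring closes in the product.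

The forecaster reasoned that the oxygen on C9 would push electron density onto C7. It judged this oxygen a weaker donor than an ether oxygen, and it inferred that the alkene would be only moderately polarised. The forecaster expected N5-C7 to be somewhat shorter than N1-C9, and it thought the two methyl groups on C7 would temper that difference. The forecaster reasoned that both bonds would stand roughly midway between separated partners and a finished single bond, so it concluded that the transition state would be central. The forecaster reasoned that the azide would have to bend and that both partners would lose entropy. It expected the two methyl groups on C7 to add to the cost of the step, while the oxygen on C9 should reduce that cost somewhat.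

The optimised structure of the saddle point has N5-C7 at 2.10 Å at the transition state. The forecast of 2.15 Å for N5-C7 proved 0.05 Å too long, which counts as a hit. The other forming bond comes with N1-C9 at 2.17 Å. On this bond, the forecast of 2.30 Å for N1-C9 proved 0.13 Å too long, which counts as a hit. Set side by side, N5-C7 at the transition state, 2.10 Å, is shorter than N1-C9, 2.17 Å. The product ring carries N1-C9 at 1.43 Å at the product end of the path and N5-C7 at 1.50 Å.

Lengths alone leave open how much bonding exists at the saddle point, and the charges are IAO charges and the bond orders are of Wiberg's kind, in the IAO basis, at B3LYP-D3(BJ)/def2-SVP. The two new contacts show an N1-C9 bond order of 0.31 at the transition state and an N5-C7 bond order of 0.37. The old framework of the two partners shows an N1-N2 bond order of 1.43, a C9-C7 bond order of 1.45 and an N2-N5 bond order of 2.04. How far have the forming bonds come? N1-C9 stands at 30% of its change in bond order, and N5-C7 stands at 38% of its change in bond order. The two forming bonds have made 34% of their change in bond order on average. Along the path the bonds change in one stage. The blind forecast that the transition state would be central does not hold: the saddle point is early.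

Which pair of frontier orbitals lies nearer in energy? The orbitals behind the answer are the HOMO of partner B at -6.4 eV at B3LYP-D3(BJ)/def2-SVP and the LUMO of partner A at -0.8 eV at B3LYP-D3(BJ)/def2-SVP. The gap from the HOMO of partner B to the LUMO of partner A at B3LYP-D3(BJ)/def2-SVP, 5.6 eV, is smaller than the gap from the HOMO of partner A to the LUMO of partner B at B3LYP-D3(BJ)/def2-SVP, 7.4 eV. Between the two molecules, partner B has given up 0.11 e of charge at the transition state, and partner A has taken up 0.11 e of charge at the transition state.

Next come the energies: here the level is B3LYP-D3(BJ)/def2-TZVP//B3LYP-D3(BJ)/def2-SVP in the gas phase, energies are told in free energy (low modes after Grimme, 1 M) and a barrier is measured from the complex of the two partners, save where something else is named. The cost of reaching the saddle point can be told partner by partner. The electronic distortion energy of partner A at B3LYP-D3(BJ)/def2-SVP in the gas phase, 23.9 kcal/mol, is larger than that of partner B, 10.0 kcal/mol. The opposing term is an electronic interaction energy of -23.0 kcal/mol between the two distorted partners at the transition state at B3LYP-D3(BJ)/def2-SVP in the gas phase. The reaction as a whole comes with a -14.6 kcal/mol reaction energy in free energy (low modes after Grimme, 1 M) between the minima at the two ends of the path at B3LYP-D3(BJ)/def2-TZVP//B3LYP-D3(BJ)/def2-SVP in the gas phase. The remaining question is the height of the climb. Keeping the structures of the saddle point and of the minima on both sides as B3LYP-D3(BJ)/def2-SVP gave them, the barrier in free energy (low modes after Grimme, 1 M) above the complex of the two partners in the gas phase is 21.8 kcal/mol at B3LYP-D3(BJ)/def2-SVP, 23.4 kcal/mol at B3LYP/6-31G(d), 26.1 kcal/mol at ωB97X-D/6-311+G(d,p), 28.5 kcal/mol at ωB97X-D/def2-TZVP and 24.7 kcal/mol at B3LYP-D3(BJ)/def2-TZVP. The blind forecast of 27.0 kcal/mol for the barrier in free energy (low modes after Grimme, 1 M) above the complex of the two partners at B3LYP-D3(BJ)/def2-TZVP//B3LYP-D3(BJ)/def2-SVP in the gas phase proved 2.3 kcal/mol too high. For steps of this kind the more reliable ωB97M-V/def2-TZVP puts the reaction energy about 11 kcal/mol lower than B3LYP-D3(BJ)/def2-TZVP does, which would make it about -26 kcal/mol in free energy for this step.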